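I start from the drawing: `C[N+:5]([B-:1](F)(F)[CH2:2][C:9](C1CC1)=[CH2:3])=[CH2:4]>>C[N:5]([B:1](F)F)[CH2:4][CH2:3][C:9](C1CC1)=[CH2:2]`. B1 carries two fluorines, and it is bonded to N5 and to C2. N5 carries a methyl group and a double bond to C4, a bare methylene end. C2 is a methylene next to C9. C9 carries a ring of three carbons and a double bond to C3, another methylene end. As drawn on the left, N5 bears a formal plus charge and B1 a formal minus charge. On the right both are neutral, and C3 and C4 are joined. So C3-C4 forms and C2-B1 breaks. C9-C2 rises to a double bond. C3-C9 drops to a single bond. N5-C4 drops to a single bond.

As drawn, from left to right, this step is a transfer of the allyl group from boron to the imine carbon within the adduct of an allylborane with an imine, over a ring of six, giving an aminoborane.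

I have one set of structures: the saddle point and the minima on both sides, optimised at B3LYP-D3(BJ)/def2-SVP in the gas phase. At that saddle point the six reacting atoms form a ring, a chair. Every other level here is a single point on those structures. How high is the barrier at the level of the geometry? How far does that number differ at the other levels? And what happens to the reaction energy?

Unless something else is named, an energy here is an electronic energy at B3LYP-D3(BJ)/def2-SVP in the gas phase and a barrier is counted from the reactant at its lowest located minimum. The climb to the saddle point comes to a 2.9 kcal/mol barrier above the reactant at its lowest located minimum, in electronic energy at B3LYP-D3(BJ)/def2-SVP in the gas phase. The step as a whole carries a -23.2 kcal/mol reaction energy between the reactant and the product, each at its lowest located minimum, in electronic energy at B3LYP-D3(BJ)/def2-SVP in the gas phase.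

Now I take the dispersion term away and hold the basis set. That leaves a 4.6 kcal/mol barrier above the reactant at its lowest located minimum, in electronic energy at B3LYP/def2-SVP//B3LYP-D3(BJ)/def2-SVP in the gas phase. The whole step stands at a -23.0 kcal/mol reaction energy between the reactant and the product, each at its lowest located minimum, in electronic energy at B3LYP/def2-SVP//B3LYP-D3(BJ)/def2-SVP in the gas phase. At B3LYP-D3(BJ)/def2-SVP, in electronic energy, the D3(BJ) dispersion term lowers the barrier, counted from the reactant at its lowest located minimum, by 1.7 kcal/mol.

I put the dispersion term back and turn to the basis sets. What does the next one give? The saddle point stands at a 2.5 kcal/mol barrier above the reactant at its lowest located minimum, in electronic energy at B3LYP-D3(BJ)/6-31G(d)//B3LYP-D3(BJ)/def2-SVP in the gas phase. The step comes to a -23.6 kcal/mol reaction energy between the reactant and the product, each at its lowest located minimum, in electronic energy at B3LYP-D3(BJ)/6-31G(d)//B3LYP-D3(BJ)/def2-SVP in the gas phase. With B3LYP-D3(BJ)/def2-SVP as the reference, B3LYP-D3(BJ)/6-31G(d)//B3LYP-D3(BJ)/def2-SVP moves the barrier, counted from the reactant at its lowest located minimum, by no more than 0.4 kcal/mol, in electronic energy in the gas phase: the two values count as about the same.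

And the remaining basis set? The calculation gives a 4.2 kcal/mol barrier above the reactant at its lowest located minimum, in electronic energy at B3LYP-D3(BJ)/def2-TZVP//B3LYP-D3(BJ)/def2-SVP in the gas phase. For the whole step I note a -22.3 kcal/mol reaction energy between the reactant and the product, each at its lowest located minimum, in electronic energy at B3LYP-D3(BJ)/def2-TZVP//B3LYP-D3(BJ)/def2-SVP in the gas phase. With B3LYP-D3(BJ)/def2-SVP as the reference, B3LYP-D3(BJ)/def2-TZVP//B3LYP-D3(BJ)/def2-SVP gives a barrier, counted from the reactant at its lowest located minimum, that is 1.3 kcal/mol higher, in electronic energy in the gas phase.

Two other functionals remain, each on its own basis set. What does the one from the Minnesota family give? I write down a 3.7 kcal/mol barrier above the reactant at its lowest located minimum, in electronic energy at M06-2X/6-31G(d)//B3LYP-D3(BJ)/def2-SVP in the gas phase. Beside it goes a -25.2 kcal/mol reaction energy between the reactant and the product, each at its lowest located minimum, in electronic energy at M06-2X/6-31G(d)//B3LYP-D3(BJ)/def2-SVP in the gas phase. With B3LYP-D3(BJ)/def2-SVP as the reference, M06-2X/6-31G(d)//B3LYP-D3(BJ)/def2-SVP moves the barrier, counted from the reactant at its lowest located minimum, by no more than 0.8 kcal/mol, in electronic energy in the gas phase: the two values count as about the same.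

One level is left. Its climb comes to a 4.5 kcal/mol barrier above the reactant at its lowest located minimum, in electronic energy at ωB97X-D/def2-SVP//B3LYP-D3(BJ)/def2-SVP in the gas phase. Its whole step comes to a -25.9 kcal/mol reaction energy between the reactant and the product, each at its lowest located minimum, in electronic energy at ωB97X-D/def2-SVP//B3LYP-D3(BJ)/def2-SVP in the gas phase. With B3LYP-D3(BJ)/def2-SVP as the reference, ωB97X-D/def2-SVP//B3LYP-D3(BJ)/def2-SVP gives a barrier, counted from the reactant at its lowest located minimum, that is 1.6 kcal/mol higher, in electronic energy in the gas phase.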